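In `C[Si](C)(C)[C:1](=[CH2:7])[CH2:5][O:3][C:9]#[N:4]>>C[Si](C)(C)[C:1]([CH2:7][N:4]=[C:9]=[O:3])=[CH2:5]`, a trimethylsilyl group sits on C1, the middle carbon of a three-carbon allyl unit. C1 is double-bonded to the methylene end C7 and single-bonded to the other methylene carbon, C5. C7 carries two hydrogens and no other group. C5 carries two hydrogens and the oxygen O3, and O3 carries the cyano group, in which C9 is triple-bonded to N4. The reactant is a cyanate. At the transition state the reacting atoms C7, C1, C5, O3, C9 and N4 form a ring of six atoms. In the same step N4-C7 forms, joining the nitrogen to the methylene end, and O3-C5 breaks, cutting the oxygen away from the other methylene carbon. C5-C1 rises to a double bond and C1-C7 drops to a single bond. C9-O3 rises to a double bond, and N4-C9 drops from a triple to a double bond. The product is an isocyanate: C7 now bears N4, C5 is the new methylene end of the alkene, and O3 is bonded to C9 alone.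

34 reactions that we have computed ourselves make up a card (a summary in numbers, counted over reactions of one class) of this reaction's class: each is, as drawn, a [3,3]-sigmatropic rearrangement of an allylic cyanate or thiocyanate to an isocyanate or isothiocyanate; these reactions all start from an allyl cyanate. What changes across the card's reactions: the group on the middle allyl carbon of the cyanate; apart from that they are drawn alike. All energies here are electronic, at ωB97M-V/def2-TZVP//B3LYP-D3(BJ)/def2-SVP in the gas phase, and a barrier is measured from the minimum at the reactant end of the path. 20.0 kcal/mol is the card's median barrier, and 18.8 kcal/mol to 23.4 kcal/mol holds eight of ten of its barriers. Estimating each member by the median of all the others gives a mean absolute error of 1.3 kcal/mol, and 79% of the members come out within two kcal/mol. For this reaction, left out of the count, the card says 20.1 kcal/mol. This reaction's calculated barrier is 19.3 kcal/mol. That lies inside the span of the card's middle eight tenths. By 0.8 kcal/mol the estimate is too high: a miss smaller than the card's mean error, 1.3 kcal/mol. At the saddle point, eight of ten of the card's reactions show N4-C7 at 2.33 Å to 2.44 Å; estimate 2.41 Å, calculation 2.42 Å; eight of ten of the card's reactions show O3-C5 at 1.97 Å to 2.07 Å; estimate 2.02 Å, calculation 2.02 Å.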